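What did the forecaster have in hand, and what was missing? It had the two drawn structures, the reactant `[H]\N=[CH:5]/[CH:3]=[CH:6]\N=N\[H]` and the product `[H]/N=N/[CH2:6][CH:3]=[C:5]=N`, the bonds that change, and the question. It had no energy, no distance and no bond order from any calculation.

The drawings themselves say this much. H5 sits on C5, the carbon that carries the imine nitrogen. C5 is joined to C3, and C3 to C6, the carbon that carries the diazenyl group. In the product the former H5 sits on C6. C5-H5 breaks and C6-H5 forms. C5-C3 rises to a double bond, and C6-C3 drops to a single bond. H5, C5, C3 and C6 are the reacting atoms, and at the saddle point they close a ring of four atoms.

How did the reasoning run from there? The forecaster reasoned that a hydrogen crossing from one end of a three-carbon unit to the other would have to bridge both ends in a tight arrangement. It reasoned that the orbital phase at the far carbon should not suit the migrating hydrogen, so that the passage should be costly. The forecaster thought that the imine nitrogen and the diazenyl group could help, but that this help would leave the barrier in the range of difficult shifts. The forecaster judged the two end carbons to be alike in character, so the transition state was expected to be central. Both partial bonds to H5 were expected to be stretched, and the forming one should be the longer of the two.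

What has to be known to begin with? The geometry of the saddle point, bond by bond. Start with the bond that is being given up. The optimised structures have C5-H5 at 1.10 Å at the reactant end of the path, and then C5-H5 at 1.42 Å at the transition state. On this distance, the forecast of 1.42 Å for C5-H5 came out exactly right, which counts as a hit.

Where is the hydrogen with respect to its new partner? The saddle point shows C6-H5 at 1.55 Å, against C6-H5 at 1.10 Å at the product end of the path. The blind forecast of 1.46 Å for C6-H5 at the transition state came out 0.09 Å too short, which counts as a hit.

Distances alone do not tell how much bonding is left or gained. Which measure is used for that? Here charges are IAO charges and bond orders are Wiberg bond orders in the IAO basis, at B3LYP-D3(BJ)/def2-SVP. By that measure the hydrogen is tied to both carbons, through C5-H5 with a bond order of 0.43 at the transition state and C6-H5 with a bond order of 0.38. The carbon skeleton under it has C5-C3 with a bond order of 1.54 and C6-C3 with a bond order of 1.26. How far along is each change? For the old bond, C5-H5 stands at 53% of its change in bond order; for the new one, C6-H5 stands at 41% of its change in bond order. As a mean over both, the two forming and breaking bonds have made 47% of their change in bond order on average. As for where the saddle point lies between the two ends, the blind forecast that the transition state would be central holds: this is a central transition state.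

Does the whole rearrangement happen in one go or in pieces? In the calculation, along the path the bonds change in one stage.

The remaining question is how high the saddle point stands. An energy means nothing until its convention is fixed: the level is ωB97M-V/def2-TZVP//B3LYP-D3(BJ)/def2-SVP in the gas phase and the energies are given in electronic energy, unless something else is named; a barrier is counted from the minimum at the reactant end of the path. How much does the answer depend on the functional? The check uses one set of geometries: with the saddle point and the minima on both sides kept as optimised at B3LYP-D3(BJ)/def2-SVP, the barrier in electronic energy above the minimum at the reactant end of the path in the gas phase comes to 82.1 kcal/mol at B3LYP-D3(BJ)/def2-SVP, 84.0 kcal/mol at M06-2X/def2-TZVP and 83.8 kcal/mol at ωB97M-V/def2-TZVP. Concerning the height, the blind forecast of 68.0 kcal/mol for the barrier in electronic energy above the minimum at the reactant end of the path at ωB97M-V/def2-TZVP//B3LYP-D3(BJ)/def2-SVP in the gas phase came out 15.8 kcal/mol too low.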